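Picture what the forecaster had on the desk: the drawn reactant `C[CH:7]=[C:9]=[C:8](C)[CH3:5]`, the two drawn products `C[C:7]#[C:9][C:8](C)=[CH2:5]` and `[H][H]`, and the list of bonds that change. What was missing? Every number of the calculation.

Read the structures yourself. H7 sits on C7, and H5 sits on C5, a methyl carbon attached to C8. C9 stands between C7 and C8 and is double-bonded to each of them. In the products the two hydrogens belong to a molecule of their own. That means C7-H7 breaks, C5-H5 breaks, and H7-H5 forms. The reacting atoms make a ring of six atoms at the transition state.

How did the forecaster get from this to its guesses? The forecaster reasoned that two strong bonds from carbon to hydrogen are traded for one bond between the hydrogens. It expected the products to lie above the reactant, and it expected the transition state to be late on that ground. The forecaster thought that both breaking bonds would be stretched. It expected C7-H7 to be stretched a little less than the bond at the methyl carbon, because it judged the hydrogen on C7 to be the harder one to remove. The new bond between the hydrogens should, in the forecaster's view, stand only somewhat above its length in the finished molecule. For the barrier, the forecaster reasoned that three costs would combine. It pictured these as the intrinsic cost of such a loss of hydrogen, the unfavourable energy balance, and the constraint that a nearly linear row of three carbons would put on the ring.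

The RGD1 data set reports no path followed from this saddle point at a DFT level; it assigned the saddle point to this reaction with a trained classifier. The saddle point and the energies are the set's: electronic energies at B3LYP-D3/TZVP in the gas phase, each side as the set optimised it, each molecule on its own. Ours, at B3LYP-D3(BJ)/def2-SVP on the set's geometries, are the bond orders (Wiberg, IAO basis) and the IAO charges.

Where do the two hydrogens stand at the saddle point? The optimised structure has H7-H5 at 0.98 Å at the transition state. On that distance, the forecast of 0.98 Å for H7-H5 was exactly right, which counts as a hit. Now look at the bond from the allenic carbon, which comes out as C7-H7 at 1.50 Å. The forecast of 1.45 Å for C7-H7 was 0.05 Å too short, which counts as a hit. The methyl side shows C5-H5 at 1.59 Å.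

How far has each bond come in bond order? For the two breaking bonds, C5-H5 has made 59% of its change in bond order, and C7-H7 has made 56% of its change in bond order. For the forming one, H7-H5 has made 49% of its change in bond order. You can put the three into one figure: on average the three forming and breaking bonds stand at 55% of their change in bond order. As to the look of the saddle point, the blind forecast that the transition state would be late does not hold: this is a central transition state.

That leaves the energies. Between the two sides the calculation finds a reaction energy of 34.0 kcal/mol. For the way back there is a reverse barrier above the separate products that comes to 40.9 kcal/mol. And how high is the forward climb? It comes out as a barrier of 74.8 kcal/mol above the reactant. Against this figure, the blind forecast of 68.0 kcal/mol for the barrier was 6.8 kcal/mol too low.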